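`CS[C:3](=[S:1])[O:2][c:5]1ccccc1OC(C)C`

Look at the drawing with me and start at C3. That carbon carries a methylthio group, a double bond to S1 and a single bond to O2. O2 links C3 to the benzene ring at C5, and the ring atom next to C5 bears an isopropoxy group. So C5 is a ring carbon with one oxygen on it, and its neighbour in the ring carries a second oxygen. S1 is joined to C3 alone. Here is the whole reaction as drawn, with labels on the reacting atoms: `CS[C:3](=[S:1])[O:2][c:5]1ccccc1OC(C)C>>CS[C:3]([S:1][c:5]1ccccc1OC(C)C)=[O:2]`.

As drawn, from left to right, this step is a 1,3 shift of an aryl group from oxygen to sulfur in O-aryl thiono compounds.

Compare the two sides atom by atom, and you can name the changes yourself. On the right, C5 is bonded to S1, so C5-S1 is a new bond. C5-O2 breaks. O2-C3 rises to a double bond, and C3-S1 drops to a single bond. The methylthio group stays on C3 on both sides, and the isopropoxy group keeps its place on the ring. The benzene ring is a six-membered ring on both sides as well.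

From here on you need numbers, and two conventions come with them. Unless the sentence names something else, read every energy as electronic energy at B3LYP-D3(BJ)/def2-SVP in the gas phase and every barrier as measured from the minimum at the reactant end of the path. Bond orders are Wiberg bond orders in the IAO basis.

Now walk along the path from the reactant end. Take the two bonds at the ring carbon, C5-S1 and C5-O2. 23% into the stretch of the path in which the bonds change, the electronic energy at B3LYP-D3(BJ)/def2-SVP in the gas phase stands at 31.9 kcal/mol above the minimum at the reactant end of the path; C5-S1 is 2.46 Å long (bond order 0.18), C5-O2 is 1.63 Å long (0.76).

How high is the top of the path? The calculation finds a barrier of 42.8 kcal/mol at B3LYP-D3(BJ)/def2-SVP in the gas phase, in electronic energy, above the minimum at the reactant end of the path. Beside it stands a barrier of 43.5 kcal/mol at ωB97M-V/def2-TZVP//B3LYP-D3(BJ)/def2-SVP in the gas phase, in electronic energy, above the minimum at the reactant end of the path.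

And where does the transition state lie? The transition state lies at 49% of the stretch of the path in which the bonds change.

How should you class that position: early, central or late? Early or late is judged here by the bond orders: on average the two forming and breaking bonds have come 54% of their way at the transition state (early under 40%, late over 60%), which makes it central; the place on the way, in per cent of the stretch, is a second measure. The path has a single stage.

Go on past the transition state. Return to C5-S1 and C5-O2, the same two bonds you looked at on the way up. 99% into the stretch of the path in which the bonds change, the electronic energy at B3LYP-D3(BJ)/def2-SVP in the gas phase stands at 14.6 kcal/mol above the minimum at the reactant end of the path; C5-S1 is 1.97 Å long (bond order 0.94), C5-O2 is 2.29 Å long (0.03). The point at 99% of that stretch is not the path's end: its energy stands 28.2 kcal/mol above the minimum at the product end of the path. The step as a whole has a -13.6 kcal/mol reaction energy at B3LYP-D3(BJ)/def2-SVP in the gas phase, in electronic energy, between the minima at the two ends of the path.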